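`N#CC[C@H:7]1[CH2:1][O:9][C:6]1=O>>N#CC[CH:7]=[CH2:1].O=[C:6]=[O:9]`

`O=[C:6]1[O:9][CH2:1][C@H:7]1OC(F)(F)F>>O=[C:6]=[O:9].FC(F)(F)O[CH:7]=[CH2:1]`

Each of the two reactions drawn here, read from left to right, is a loss of carbon dioxide from a beta-lactone ([2+2] cycloreversion to an alkene).

The single change between the two structures is the group on C7: the cyanomethyl member carries a cyanomethyl group there, joined through its methylene carbon, and the trifluoromethoxy member carries a trifluoromethoxy group, joined through its oxygen. The rest of the two reactants is identical. Each reactant is a four-membered ring of three carbons and one oxygen, with an exocyclic carbonyl oxygen on one ring carbon. Going round the ring, C7 is bonded to the methylene carbon C1, C1 to the ring oxygen O9, O9 to the carbonyl carbon C6, and C6 back to C7. C7 also bears one hydrogen and is a stereocentre as drawn. In both reactions two ring bonds break, C7-C6 and C1-O9. C7-C1 rises to a double bond, and O9-C6 rises to a double bond. The varied group thus stands directly on a reacting atom: C7 loses its bond to C6 and keeps its bond to C1. C6, O9 and the carbonyl oxygen leave as carbon dioxide. C7 and C1 remain as a terminal alkene that keeps the varied group on C7, a cyanomethyl substituent in the cyanomethyl member and a trifluoromethoxy substituent in the trifluoromethoxy member.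

A barrier means, for both members, the height above the reactant at its lowest located minimum; gaps of 1.0 kcal/mol or less are left uncalled; one set of geometries, from B3LYP-D3(BJ)/def2-SVP, serves both levels; the numbers compared are electronic energies in the gas phase. At B3LYP-D3(BJ)/def2-SVP one finds a barrier of 40.3 kcal/mol for the cyanomethyl member and of 43.1 kcal/mol for the trifluoromethoxy member, a gap of 2.8 kcal/mol with the cyanomethyl member as the lower. The cyanomethyl member's barrier stands at 44.3 kcal/mol and the trifluoromethoxy member's at 47.6 kcal/mol at ωB97M-V/def2-TZVP: the two lie 3.3 kcal/mol apart, and the cyanomethyl member has the lower barrier. Set against B3LYP-D3(BJ)/def2-SVP, ωB97M-V/def2-TZVP moves the cyanomethyl member's barrier by +4.0 kcal/mol and the trifluoromethoxy member's by +4.5 kcal/mol: the gap (the trifluoromethoxy member's barrier less the cyanomethyl member's) goes from +2.8 kcal/mol to +3.3 kcal/mol and so moves by 0.5 kcal/mol. Among 196 counted pairs that 106 reactions of the class form, the median size of a barrier's move is 6.1 kcal/mol, that of a gap's move 0.8 kcal/mol; 2.0 kcal/mol or less holds for eight of ten gaps; counted over the 151 pairs whose gap is called at B3LYP-D3(BJ)/def2-SVP: the same order at ωB97M-V/def2-TZVP in 119, the other order in 4, too close to call in 28; this pair is one of those counted. If a further pair of this class is in question, carry the gap over from B3LYP-D3(BJ)/def2-SVP to ωB97M-V/def2-TZVP unchanged and allow 2.0 kcal/mol, which covers eight cases of ten; a single barrier is another matter: its median move, 6.1 kcal/mol, is at least twice the gap's, 0.8 kcal/mol; the 2.0 kcal/mol comes from the spread of the gaps' moves and holds nothing of the error of either level. With 0.5 kcal/mol, the move of this pair's gap lies within the 2.0 kcal/mol that eight of ten keep; the cyanomethyl member has the lower barrier at B3LYP-D3(BJ)/def2-SVP and at ωB97M-V/def2-TZVP alike: the order holds.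

How often such an estimate holds was counted on some computed cases of the class; for further cases it may hold less often.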